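I start with the drawing: `[CH2:1]=[NH+:7][CH2-:9].C[C:3]#[C:8]C1CCCC1>>C[C:3]1=[C:8](C2CCCC2)[CH2:9][NH:7][CH2:1]1`. C1 and C9 are bare methylene ends, and both sit on N7. As drawn, N7 bears the positive charge and C9 the negative one. C3 carries a methyl group. C8 carries a cyclopentyl ring. The step drawn here, read from left to right, is a 1,3-dipolar cycloaddition of an azomethine ylide to an alkyne. C1-C3 forms and C9-C8 forms, so two bonds are new. The product holds a ring of five atoms: N7, C1, C3, C8 and C9. C3-C8 is drawn triple on the left and double on the right, and C1-N7 goes from double to single.

Before any number, I take up the reasoning of a forecaster who saw only these structures. The forecaster reasoned that the ylide should be extremely reactive with no aryl, ester or carbonyl group to delocalize its charge. It thought the alkyl groups on both alkyne carbons would make the alkyne a poor partner. The forecaster expected a barrier somewhat above that of an activated alkyne. The forecaster reasoned that two new carbon-carbon sigma bonds would replace one alkyne pi bond and the weak delocalization of the ylide. It thought the ylide would lose its zwitterionic character in becoming a neutral ring amine. It concluded that the reaction should run downhill.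

How high is the barrier? I fix my convention first. The level is ωB97M-V/def2-TZVP//B3LYP-D3(BJ)/def2-SVP in the gas phase, the energies are given in electronic energy and a barrier is counted from the separated molecules, unless something else is named. I start from the bare electronic energy, where the calculation gives a barrier that comes to 4.4 kcal/mol in electronic energy above the separated molecules at ωB97M-V/def2-TZVP//B3LYP-D3(BJ)/def2-SVP in the gas phase. The blind forecast of 10.0 kcal/mol for the barrier in electronic energy above the separated molecules at ωB97M-V/def2-TZVP//B3LYP-D3(BJ)/def2-SVP in the gas phase was 5.6 kcal/mol too high.

I go on to the other kinds of energy, one at a time. Zero-point energy is the vibrational energy that a molecule keeps even at absolute zero. With that term in, I write down a barrier that comes to 6.1 kcal/mol in electronic energy with zero-point energy above the separated molecules at ωB97M-V/def2-TZVP//B3LYP-D3(BJ)/def2-SVP in the gas phase. Enthalpy is my next stop, with a barrier that comes to 5.3 kcal/mol in enthalpy above the separated molecules at ωB97M-V/def2-TZVP//B3LYP-D3(BJ)/def2-SVP in the gas phase. Free energy comes after that, and I note a barrier that comes to 18.8 kcal/mol in free energy (harmonic, 1 atm) above the separated molecules at ωB97M-V/def2-TZVP//B3LYP-D3(BJ)/def2-SVP in the gas phase. The low modes are the next switch, and here I get a barrier that comes to 18.7 kcal/mol in free energy (low modes after Grimme, 1 atm) above the separated molecules at ωB97M-V/def2-TZVP//B3LYP-D3(BJ)/def2-SVP in the gas phase. The standard state is the switch after that, which leaves a barrier that comes to 16.9 kcal/mol in free energy (harmonic, 1 M) above the separated molecules at ωB97M-V/def2-TZVP//B3LYP-D3(BJ)/def2-SVP in the gas phase. Both switches at once leave a barrier that comes to 16.8 kcal/mol in free energy (low modes after Grimme, 1 M) above the separated molecules at ωB97M-V/def2-TZVP//B3LYP-D3(BJ)/def2-SVP in the gas phase.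

Now I go back to electronic energy and vary the method. Keeping the structures of the saddle point and of the minima on both sides as B3LYP-D3(BJ)/def2-SVP gave them, the barrier in electronic energy above the separated molecules in the gas phase is 2.6 kcal/mol at B3LYP-D3(BJ)/def2-SVP, 8.4 kcal/mol at B3LYP/6-31G(d), 4.9 kcal/mol at M06-2X/def2-TZVP, 6.1 kcal/mol at ωB97X-D/def2-TZVP and 4.4 kcal/mol at ωB97M-V/def2-TZVP. I check each method in turn against the level of the geometries. With B3LYP-D3(BJ)/def2-SVP as the reference, B3LYP/6-31G(d)//B3LYP-D3(BJ)/def2-SVP gives a barrier, counted from the separated molecules, that is 5.8 kcal/mol higher, in electronic energy in the gas phase. Then, with B3LYP-D3(BJ)/def2-SVP as the reference, M06-2X/def2-TZVP//B3LYP-D3(BJ)/def2-SVP gives a barrier, counted from the separated molecules, that is 2.3 kcal/mol higher, in electronic energy in the gas phase. Last, with B3LYP-D3(BJ)/def2-SVP as the reference, ωB97X-D/def2-TZVP//B3LYP-D3(BJ)/def2-SVP gives a barrier, counted from the separated molecules, that is 3.5 kcal/mol higher, in electronic energy in the gas phase.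

The medium is the final thing I vary. The barrier, counted from the separated molecules, rises by 1.2 kcal/mol on the way from the gas phase into a conductor-like polarizable continuum model of toluene, at B3LYP-D3(BJ)/def2-SVP, in electronic energy. The barrier, counted from the separated molecules, rises by 1.3 kcal/mol on the way from the gas phase into the SMD (solvation model based on density) continuum model of toluene, at B3LYP-D3(BJ)/def2-SVP, in electronic energy. I move on to a second solvent. The barrier, counted from the separated molecules, rises by 2.1 kcal/mol on the way from the gas phase into a conductor-like polarizable continuum model of acetonitrile, at B3LYP-D3(BJ)/def2-SVP, in electronic energy. The barrier, counted from the separated molecules, rises by 1.9 kcal/mol on the way from the gas phase into the SMD (solvation model based on density) continuum model of acetonitrile, at B3LYP-D3(BJ)/def2-SVP, in electronic energy.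

Now I ask where the step leads. I note a reaction energy that comes to -84.5 kcal/mol in electronic energy between the separate, relaxed molecules of the two sides at ωB97M-V/def2-TZVP//B3LYP-D3(BJ)/def2-SVP in the gas phase. The blind forecast of -75.0 kcal/mol for the reaction energy in electronic energy between the separate, relaxed molecules of the two sides at ωB97M-V/def2-TZVP//B3LYP-D3(BJ)/def2-SVP in the gas phase was 9.5 kcal/mol too high. The path shows a reaction energy that comes to -75.6 kcal/mol in electronic energy between the minima at the two ends of the path at ωB97M-V/def2-TZVP//B3LYP-D3(BJ)/def2-SVP in the gas phase. I also have a reaction energy that comes to -68.7 kcal/mol in electronic energy between the minima at the two ends of the path at B3LYP-D3(BJ)/def2-SVP in the gas phase.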